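Two bonds have to be made to get from left to right in `FC(F)c1ccc([C:7]#[N+:3][S-:8])cc1.Br[C:4]#[CH:5]>>FC(F)c1ccc(-[c:7]2[n:3][s:8][c:4](Br)[cH:5]2)cc1`: C7-C5 and S8-C4. As drawn, from left to right, this step is a 1,3-dipolar cycloaddition of a nitrile sulfide to an alkyne.

Take the left-hand partner `FC(F)c1ccc([C:7]#[N+:3][S-:8])cc1` from the aryl end. A benzene ring carries a difluoromethyl group at one position and, opposite it, C7. C7 is tied to N3 by a triple bond and N3 to S8 by a single bond, with the plus charge drawn on N3 and the minus charge on S8. The right-hand partner `[CH:5]#[C:4]Br` has two carbons: C4 carries the bromine, C5 carries the hydrogen, and a triple bond joins them. Pair the ends as the drawing asks: C7, the carbon with the aryl ring, goes to C5, the carbon with the hydrogen, and S8 goes to C4, the carbon with the bromine. The product `FC(F)c1ccc(-[c:7]2[cH:5][c:4](Br)[s:8][n:3]2)cc1` carries a five-membered ring of one sulfur, one nitrogen and three carbons, with the bromine on the carbon next to sulfur and the aryl group on the carbon next to nitrogen. Both C7-N3 and C5-C4 are drawn triple on the left and as ring bonds on the right.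

Two matters of bookkeeping come next. Barriers are counted from the complex of the two partners; unless something else is named they are given in electronic energy, in the gas phase, at B3LYP-D3(BJ)/def2-SVP. Bond orders are Wiberg bond orders in the IAO basis.

Now follow C7, C5, S8 and C4 along the path. The path runs in one stage. Where does the transition state lie? The transition state lies at 22% of the stretch of the path in which the bonds change. How far have the bond changes come there? Judged by how far the bond changes have come, the transition state is early. In the calculation, with the eye on C7-C5 and S8-C4, at 22% of the stretch of the path in which the bonds change the electronic energy at B3LYP-D3(BJ)/def2-SVP in the gas phase is 15.6 kcal/mol above the complex of the two partners, with C7-C5 at 2.33 Å (bond order 0.22), S8-C4 at 2.77 Å (0.20).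

How high is the barrier for this step? The climb comes out as a barrier in electronic energy above the complex of the two partners at B3LYP-D3(BJ)/def2-SVP in the gas phase that comes to 15.6 kcal/mol. Beside it stands a barrier in electronic energy above the complex of the two partners at ωB97M-V/def2-TZVP//B3LYP-D3(BJ)/def2-SVP in the gas phase that comes to 17.0 kcal/mol.

Next comes the other side of the saddle point, where C7, N3, S8, C4 and C5 are the atoms to watch. What do C7-C5 and S8-C4 look like near the close of the stretch in which they change? The calculation has it that at 99% of the stretch of the path in which the bonds change the electronic energy at B3LYP-D3(BJ)/def2-SVP in the gas phase is 64.4 kcal/mol below the complex of the two partners, with C7-C5 at 1.49 Å (bond order 1.18), S8-C4 at 1.88 Å (1.08). The point at 99% of that stretch is not the path's end: its energy stands 12.9 kcal/mol above the minimum at the product end of the path. The calculation gives a -77.3 kcal/mol reaction energy in electronic energy between the minima at the two ends of the path at B3LYP-D3(BJ)/def2-SVP in the gas phase. With the geometries unchanged, a better level, ωB97M-V/def2-TZVP, gives this step a reaction energy of -86.3 kcal/mol.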